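`CCC/[C:8](C)=[S+:6]/[O-:5].COC(=O)[CH:1]=[CH2:2]`

A methyl group and a propyl group sit on C8 of the sulfine `CCC/[C:8](C)=[S+:6]/[O-:5]`, and the same carbon is doubly bonded to S6, which carries a formal positive charge and is singly bonded to O5, which carries a formal negative charge. In methyl acrylate `COC(=O)[CH:1]=[CH2:2]` the methyl ester group sits on C1, while C2, at the other end of the double bond, is a methylene end. Drawn as a whole, the step is `CCC/[C:8](C)=[S+:6]/[O-:5].COC(=O)[CH:1]=[CH2:2]>>CCC[C@:8]1(C)[S:6][O:5][C@@H:1](C(=O)OC)[CH2:2]1`. Read along its atoms, the sulfine offers a chain of three, C8, S6 and O5, with a carbon at one end and an oxygen at the other. The acrylate offers a chain of two, C1 and C2. Joining the ends of one chain to the ends of the other closes a ring, and the drawing settles which end meets which: O5 bonds to C1, the carbon with the ester group, and C8 bonds to C2, the methylene end. The drawn product `CCC[C@:8]1(C)[S:6][O:5][C@@H:1](C(=O)OC)[CH2:2]1` is so a saturated five-membered ring running C8, S6, O5, C1, C2 and back to C8. Sulfur stands in this ring between C8 and O5, and S6 and O5 are both drawn uncharged. C8 is now a quaternary centre bearing the methyl group, the propyl group, S6 and C2. C1 bears the ester group, a hydrogen, O5 and C2, and both centres are drawn with a defined configuration. C2 remains a methylene, now in the ring between C8 and C1. All of this happens in one step on the computed path, whose transition state is exo and has the ester carbonyl group s-cis to the C1-C2 double bond, with the reacting atoms forming a ring of five atoms. How high is the barrier of this step?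

Each number in a solvent rests on single points at the gas-phase geometries, in electronic energy at B3LYP-D3(BJ)/def2-SVP, and is set against the gas phase; the barrier is counted from the complex of the two partners; up to 0.5 kcal/mol counts as about the same. The calculation finds a barrier of 19.1 kcal/mol in the gas phase for this step. The conductor-like model lowers the barrier by 0.3 kcal/mol in acetonitrile and lowers it by 0.2 kcal/mol in toluene: both count as about the same as in the gas phase. SMD lowers the barrier by 1.0 kcal/mol in acetonitrile and lowers it by 0.6 kcal/mol in toluene. Between the conductor-like model and SMD the barrier differs most for acetonitrile: by 0.7 kcal/mol, SMD's being the lower. By charge is meant the IAO charge. The labelled atoms are C8, S6 and O5 of the sulfine and C1 and C2 of the acrylate: C8-C2 and O5-C1 form, C8-S6 drops to a single bond, C2-C1 drops to a single bond, and S6-O5 is drawn as a single bond on both sides. The labelled atoms bear 0.44 e less charge, whatever its sign, at the transition state than at the reactant end of the path. Of every 100 steps computed alike whose labelled atoms bear over 0.10 e less charge, signs aside, at the transition state, acetonitrile in the conductor-like model lowers the barrier in 31, leaves it about the same in 36 and raises it in 33: this step is one of the 36 with about the same barrier; in SMD acetonitrile lowers this step's barrier. The def2-SVP basis is too small for the bonds of oxidised sulfur. With the geometries unchanged, a better level, ωB97M-V/def2-TZVP, gives this step a gas-phase barrier of 27.7 kcal/mol.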